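`CO[Si](OC)(OC)/[CH:4]=[CH:6]/[CH2:7][O:3][C:9]#[N:8]`

The bonds of this rearrangement change within a ring of six atoms at the saddle point: C4, C6, C7, O3, C9 and N8. In the starting cyanate `CO[Si](OC)(OC)/[CH:4]=[CH:6]/[CH2:7][O:3][C:9]#[N:8]`, the oxygen O3 is bound to the methylene carbon C7, which is joined through C6 to C4, the alkene carbon that carries the trimethoxysilyl group. The nitrogen N8 stands at the open end of the cyanate group. In the product `CO[Si](OC)(OC)[C@H:4]([CH:6]=[CH2:7])[N:8]=[C:9]=[O:3]`, N8 is attached to C4 and the vinyl group C6 to C7 stands beside it. N8-C4 forms and O3-C7 breaks. C7-C6 rises to a double bond, while C6-C4 drops to a single bond. Within the three-atom unit, C9-O3 rises to a double bond and the triple bond N8-C9 becomes a double bond, so a cyanate ends as an isocyanate. One bond forms and one breaks, and no atom outside the ring changes its partners.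

The drawn structures give the connectivity and nothing about the energy. How high is the barrier of this step, and how does its value depend on the level at which the energy is evaluated? A convention is needed for the answer: barriers are counted from the minimum at the reactant end of the path; unless something else is named they are given in electronic energy, in the gas phase, at B3LYP-D3(BJ)/def2-SVP. The saddle point and the minima on both sides were optimised at that level, and every other level enters as a single point on those structures. For the rearrangement the calculation finds a 13.3 kcal/mol barrier in electronic energy above the minimum at the reactant end of the path at B3LYP-D3(BJ)/def2-SVP in the gas phase, and with it a reaction energy of -26.9 kcal/mol in electronic energy between the minima at the two ends of the path at B3LYP-D3(BJ)/def2-SVP in the gas phase.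

The other basis set with the same functional comes next. Set against B3LYP-D3(BJ)/def2-SVP, B3LYP-D3(BJ)/6-31G(d)//B3LYP-D3(BJ)/def2-SVP moves the barrier, counted from the minimum at the reactant end of the path, by 1.0 kcal/mol, which counts as about the same, both in electronic energy in the gas phase. The step then has a reaction energy of -23.6 kcal/mol in electronic energy between the minima at the two ends of the path at B3LYP-D3(BJ)/6-31G(d)//B3LYP-D3(BJ)/def2-SVP in the gas phase.

Two further levels remain. Set against B3LYP-D3(BJ)/def2-SVP, ωB97X-D/def2-TZVP//B3LYP-D3(BJ)/def2-SVP raises the barrier, counted from the minimum at the reactant end of the path, by 5.1 kcal/mol, both in electronic energy in the gas phase. The accompanying value for the whole step is a reaction energy of -25.1 kcal/mol in electronic energy between the minima at the two ends of the path at ωB97X-D/def2-TZVP//B3LYP-D3(BJ)/def2-SVP in the gas phase. Set against B3LYP-D3(BJ)/def2-SVP, ωB97M-V/def2-TZVP//B3LYP-D3(BJ)/def2-SVP raises the barrier, counted from the minimum at the reactant end of the path, by 5.0 kcal/mol, both in electronic energy in the gas phase. Here the isocyanate is reached with a reaction energy of -22.9 kcal/mol in electronic energy between the minima at the two ends of the path at ωB97M-V/def2-TZVP//B3LYP-D3(BJ)/def2-SVP in the gas phase. Set side by side for this one saddle point, on the geometries optimised at B3LYP-D3(BJ)/def2-SVP, the saddle point's and those of the minima on both sides, the barrier in electronic energy above the minimum at the reactant end of the path in the gas phase comes to 13.3 kcal/mol at B3LYP-D3(BJ)/def2-SVP, 12.4 kcal/mol at B3LYP-D3(BJ)/6-31G(d), 18.3 kcal/mol at ωB97M-V/def2-TZVP and 18.4 kcal/mol at ωB97X-D/def2-TZVP.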